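`CNC(=O)[C@@H:3]([C:5]#[CH:1])[O:2][CH:7]=[CH2:8]`

Six atoms make up the ring in which the bonds change at the saddle point: C1, C5, C3, O2, C7 and C8, in that order around it, with C8 and C1 as the pair that closes it. To which molecules do these atoms belong?

The reaction as drawn is `CNC(=O)[C@@H:3]([C:5]#[CH:1])[O:2][CH:7]=[CH2:8]>>CNC(=O)[CH:3]=[C:5]=[CH:1][CH2:8][CH:7]=[O:2]`.

As drawn, from left to right, this step is a propargyl Claisen-type [3,3]-sigmatropic rearrangement to an allene.

What does the reactant hold? The reactant, `[CH:1]#[C:5][C@@H:3]([O:2][CH:7]=[CH2:8])C(=O)NC`, is an open chain built around C3. C3 carries one hydrogen and three further groups: the ether oxygen O2, the alkyne carbon C5 and the carbonyl carbon of a methylamide group. C3 is drawn as a stereocentre. The other partner of O2 is C7, which carries one hydrogen and is double-bonded to the methylene end C8. C5 is triple-bonded to C1, and C1 carries the terminal hydrogen of the alkyne. Read along the reactant, the six atoms run from a carbon-carbon double bond through the oxygen and C3 to a carbon-carbon triple bond. The two ends of that run, C8 and C1, are the atoms that meet.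

What does the product hold? The product, `CNC(=O)[CH:3]=[C:5]=[CH:1][CH2:8][CH:7]=[O:2]`, is an open chain as well. C3, C5 and C1 now make up the allene. C3 keeps its hydrogen and the methylamide group. C1 keeps its hydrogen and carries the methylene carbon C8. C8 is bonded to C7, which is now an aldehyde carbon with O2 as its carbonyl oxygen.

Which bonds change? C8-C1 forms, and O2-C3 breaks. C7-O2 rises to a double bond, and C3-C5 rises to a double bond. C8-C7 drops to a single bond, and C5-C1 drops from a triple to a double bond. One bond is thus made, one is lost, and four change their order.

What stands on the reacting atoms? In the reactant the methylamide group is the single group other than hydrogen on any of them, and it stands on C3. C1, C7 and C8 bear hydrogens alone beside their neighbours among the six. C5 and O2 bear nothing beyond those neighbours.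

How far along its path does the saddle point of this step lie?

How far a bond has come means the share that it has made of its change in Wiberg bond order between the path's two ends; energies are electronic, at B3LYP-D3(BJ)/def2-SVP, in the gas phase, counted from the minimum at the reactant end of the path. 25.3 kcal/mol is the barrier, -31.9 kcal/mol the reaction energy. At the saddle point C8-C1 measures 2.34 Å (bond order 0.26) and O2-C3 measures 1.89 Å (bond order 0.46). There the two forming and breaking bonds have come 38% of their way on the mean; in its class, 120 steps computed alike, the median is 38% and eight of ten lie between 32% and 41%: this step lies inside that span. Halved at the median of their reaction energies, -24.9 kcal/mol, these steps show a median of 37% at the saddle points of the more downhill half and of 40% in the other half: in this class the bonds have come less far at the saddle points of the more downhill steps; this step is of the more downhill half. Beside two other classes computed alike, from the most downhill on, each with its median reaction energy and the median of how far the bonds have come at its saddle points: 57 steps of the kind a 1,3-dipolar cycloaddition of an azomethine imine to an alkyne: -58.7 kcal/mol, 24%; this step's own class, 120 steps: -24.9 kcal/mol, 38%; 45 steps of the kind a loss of dihydrogen from a cyclohexa-1,4-diene to an arene: -3.4 kcal/mol, 47%. On a next step of this step's class allow for 6 points to either side of the class's median: eight of ten or more of its steps lie within that; less far the more downhill that next step is.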